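`C[C:3](=[C:6]=O)[CH3:4].O=[C:2]=[NH:5]`

The bonds to be made are C6-C2 and N5-H4, and the bond to be broken is C4-H4, in `C[C:3](=[C:6]=O)[CH3:4].O=[C:2]=[NH:5]>>C[C:3]([C:6](=O)[C:2](=O)[NH2:5])=[CH2:4]`. What is called its class here: steps of two public data sets, computed anew, whose bonds form, break and change in order between the same elements and in the same pattern as this one's.

What are the two molecules? `C[C:3]([CH3:4])=[C:6]=O` is dimethylketene: C6 carries an oxygen by a double bond and is joined to C3 by a second double bond. `[NH:5]=[C:2]=O` is isocyanic acid: C2 stands between an oxygen and N5, with a double bond to each, and N5 bears one hydrogen.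

What sits at the reacting atoms? C3 bears two methyl groups. One of them is unlabelled and stays unchanged through the step. The other is C4, and H4 is one of its three hydrogens. C6 bears its oxygen and nothing else besides C3. C2 bears its oxygen and nothing else besides N5. The hydrogen already on N5 stays there.

Which atoms join? C6-C2 forms, between the carbon that holds the ketene oxygen and the carbon of isocyanic acid.

Where does the hydrogen go? H4 passes from C4 to N5: C4-H4 breaks and N5-H4 forms. At the saddle point the reacting atoms form a ring of six atoms, running C6, C2, N5, H4, C4, C3.

Which bonds change order? C6-C3 drops to a single bond, C3-C4 rises to a double bond, and C2-N5 drops to a single bond.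

What is new in the product? In `[CH2:4]=[C:3](C)[C:6](=O)[C:2]([NH2:5])=O` two carbonyl carbons are directly joined, C6 as a ketone carbon and C2 as an amide carbon. N5 now bears two hydrogens, and C4 is a methylene end on C3, which keeps the other methyl group.

Gas phase, electronic energies, barriers from the separated molecules; the geometries come from B3LYP-D3(BJ)/def2-SVP. Between M06-2X/def2-TZVP and ωB97M-V/def2-TZVP this step's barrier moves by -0.1 kcal/mol: from 50.7 kcal/mol to 50.6 kcal/mol. In its class, 52 steps computed alike, the same change comes to +1.4 kcal/mol in the median and to between +0.3 kcal/mol and +2.1 kcal/mol in eight of ten: this step lies under the lower end of that span. In eight of ten or more of these steps the class's median, added to the barrier at M06-2X/def2-TZVP, gave the barrier at ωB97M-V/def2-TZVP to within 1.1 kcal/mol: on a next step of the class computed alike allow for that much. For this step the sum did not come within the allowance: 52.1 kcal/mol, 1.5 kcal/mol from its barrier at ωB97M-V/def2-TZVP; taken as it is, the barrier at M06-2X/def2-TZVP misses that at ωB97M-V/def2-TZVP by 0.1 kcal/mol; this step is one of the 52 steps counted.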